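Reading `CC[n:3]1[n:2][c:7](C)[o:9][c:5]1=O` from the substituents inward: an ethyl group sits on N3, a methyl group sits on C7, and C5 carries a carbonyl oxygen outside the ring. N2 and O9 carry no group at all. The ring has five atoms, running N3, N2, C7, O9, C5 and back to N3, with the two nitrogens as neighbours. C5 has three heteroatoms on it: N3, O9 and the carbonyl oxygen. C7 has N2 and O9 on it, plus the carbon of the methyl group. The ethyl group is attached at N3, one end of the bond N3-C5, and the methyl group is attached at C7, one end of the bond C7-O9. The whole step as drawn is `CC[n:3]1[n:2][c:7](C)[o:9][c:5]1=O>>CC[N-:3][N+:2]#[C:7]C.O=[C:5]=[O:9]`.

The step drawn here, read from left to right, is a loss of carbon dioxide from a 1,3,4-oxadiazol-2(3H)-one to a nitrile imine.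

Two ring bonds break: C7-O9 and N3-C5. These two breaks leave the ring in two fragments. One fragment is the chain N3, N2, C7, which keeps the ethyl group at one end and the methyl group at the other. The second fragment is C5 with O9 and the carbonyl oxygen. No new bond forms between atoms that were apart in the ring. In the second fragment, C5-O9 rises to a double bond, giving `O=[C:5]=[O:9]`, where C5 bears two doubly bonded oxygens and nothing else. The chain becomes `C[C:7]#[N+:2][N-:3]CC`, with C7-N2 drawn as a triple bond and the methyl group on C7. N2 now bears a formal positive charge, and N3 bears a formal negative charge beside its ethyl group.

B3LYP-D3(BJ)/def2-SVP for energies, geometries and harmonic frequencies alike, an ideal gas at 298.15 K and 1 atm; in this class one molecule passes through the saddle point, and barriers count from the reactant at its lowest located minimum. The Gibbs free energy of activation is the electronic barrier plus the changes in zero-point energy and thermal enthalpy, plus the entropy term, which is minus the temperature times the change in entropy. 54.9 kcal/mol in electronic energy, 50.0 kcal/mol in free energy: a correction of -4.9 kcal/mol. One molecule keeps its translation and nearly all its rotation: the entropy term alone comes to -2.3 kcal/mol. In the 83 reactions counted for this class the median correction is -5.0 kcal/mol, four in five from -5.7 kcal/mol to -4.2 kcal/mol; here it lies inside that range. What to try on a further reaction of the class: take off 5.0 kcal/mol, allow a margin of 0.8 kcal/mol; at least four cases in five stayed inside that. Here: 49.9 kcal/mol with the median correction, 50.0 kcal/mol by the calculation: 0.1 kcal/mol apart, inside the margin.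

How often such an estimate holds was counted on some computed cases of the class; for further cases it may hold less often.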